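What could the forecaster see? It saw the structures on both sides of the step and the bonds that change, and it saw no number from the calculation. The reaction as drawn is `c1(ccccc1)O[C@@:8]([O-:3])(OC(C)(C)C)[NH2+:2][C@H](c1n(c2cc(c(Cl)cc2n1)Cl)Cc1ccc(cc1)Cl)CC(C)C.[c:10]1(=[O:5])[nH:7]cccc1>>CC(C)C[C@@H](c1n(c2cc(Cl)c(cc2n1)Cl)Cc1ccc(cc1)Cl)[NH:2][C@@:8](Oc1ccccc1)(OC(C)(C)C)[OH:3].[c:10]1([n:7]cccc1)[OH:5]`.

The drawing shows a proton relay through 2-pyridone which converts a zwitterionic tetrahedral adduct into the neutral one.

What do the drawn structures show? In the substrate N2 bears a positive charge and O3 a negative one. Both are attached to C8, which also carries a phenoxy group and a tert-butoxy group. In the pyridone H7 sits on N7, and O5 is doubly bonded to C10, the ring neighbour of N7. Two bonds form, O3-H7 and H2-O5, and two break, N2-H2 and N7-H7.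

What barrier should such a step have? The forecaster reasoned that the adduct was very unstable in the gas phase. It reasoned that a strongly basic alkoxide next to an acidic ammonium centre should release a large amount of energy on neutralisation. The forecaster judged the barrier from a strongly downhill step with the heavy atoms held close together.

How should the two protons stand at the transition state? The forecaster expected one concerted act with two unequal transfers. It reasoned that the alkoxide O3 supplied the strongest drive. H7 should therefore be the proton further across, with N7-H7 strongly stretched. O5 should become more basic as N7 loses its proton, and that should pull H2 across afterwards. The forming H2-O5 contact should therefore be long at the saddle point.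

Now the energies. Barriers start from the reactant-side minimum, in gas-phase electronic energy; in that minimum the molecules lie together as a single complex. Behind coordinates and energies stands a neural network potential, OrbMol v2. The balance of the step comes to a reaction energy of -2.1 kcal/mol, between the path's two minima, with the products still together as one complex. At this level, and between these minima, the step is less downhill than the forecaster expected.

How high is the saddle point? The calculation finds a 5.9 kcal/mol barrier. The blind guess of 3.0 kcal/mol for the barrier was 2.9 kcal/mol too low. Only one starting arrangement and conformer of the partners was followed.

Next comes the proton H7. The reactant has N7-H7 of length 1.05 Å at the start of the path. The saddle point has an N7-H7 length of 1.36 Å at the saddle. The forecast of 1.25 Å for N7-H7 was 0.11 Å too short.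

What about the other side of this proton? The computed saddle point shows O3-H7 of length 1.14 Å at the transition state, and the product shows O3-H7 measuring 1.00 Å at the product end of the path.

How far have the bonds changed in electronic terms? The bond orders are Wiberg values, taken from GFN2-xTB. Around H7 the saddle point carries a bond order of 0.34 for N7-H7 at the saddle and a bond order of 0.52 for O3-H7. The two bonds to the oxygens O3 and O5 from their heavy neighbours show a bond order of 1.13 for C8-O3 and a bond order of 1.36 for O5-C10.

That leaves the proton H2. Its bonds at the transition state carry a bond order of 0.63 for N2-H2 and a bond order of 0.24 for H2-O5. On the nitrogen side the reactant has N2-H2 of length 1.05 Å at the path's reactant end, and the saddle point has N2-H2 at 1.14 Å at the saddle. N2-H2 at the transition state, 1.14 Å, is shorter than N7-H7, 1.36 Å. On the oxygen side the product has H2-O5 at 1.00 Å at the product end. The saddle point has H2-O5 at 1.41 Å in the transition structure. The forecast of 1.45 Å for H2-O5 lay 0.04 Å too long. The potential imitates ωB97M-V in def2-TZVPD. A fit to DFT on like steps lowered the energy of the saddle point by three tenths of a kcal/mol. Electronic energies include no zero-point energy, while a hydrogen moves in this step.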